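`CO[C:7]1=[CH:8][C:1](=O)[C@@H:2]1C(C)C`

The ring of the reactant holds four carbon atoms: C1, C2, C7 and C8. C1 is the carbonyl carbon. C2, its neighbour in the ring, is the saturated ring carbon and carries an isopropyl group and one hydrogen. C7 carries a methoxy group and is joined by the ring double bond to C8, which bears one hydrogen and links back to C1. The reaction as drawn is `CO[C:7]1=[CH:8][C:1](=O)[C@@H:2]1C(C)C>>CO/[C:7]([CH:8]=[C:1]=O)=[CH:2]/C(C)C`.

The step drawn here, read from left to right, is an electrocyclic ring opening of a cyclobutenone to a vinylketene.

Reading across the arrow, C1-C2 breaks. C1-C8 rises to a double bond, and C7-C2 rises to a double bond. C8-C7 drops to a single bond. The carbonyl oxygen stays on C1, the methoxy group stays on C7, and the isopropyl group stays on C2.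

The forecaster reasoned that the substituents would set the barrier. It reasoned that the lone pair of the methoxy group on C7 should push electron density into the developing C7-C2 double bond and into the ketene fragment. That donation was expected to stabilise the transition state. The isopropyl group on C2 was expected to act as a mild donor that helps the breaking bond. The forecaster concluded that the barrier should lie somewhat below that of an unsubstituted cyclobutenone. The forecaster expected a transition state near the middle of the path. The forecaster pictured the cleavage of C1-C2 and the shift of the pi electrons as one event, and it expected no hidden intermediate.

Now to the path itself. The level is B3LYP-D3(BJ)/def2-SVP in the gas phase and the energies are given in electronic energy, unless something else is named; a barrier is counted from the minimum at the reactant end of the path. Bond orders are Wiberg bond orders in the IAO basis. Along the path, the bond to watch is C1-C2. 24% into the stretch of the path in which the bonds change, the electronic energy at B3LYP-D3(BJ)/def2-SVP in the gas phase stands at 20.2 kcal/mol above the minimum at the reactant end of the path; C1-C2 is 1.87 Å long (bond order 0.70).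

How high is the pass? The step costs a 28.1 kcal/mol barrier in electronic energy above the minimum at the reactant end of the path at B3LYP-D3(BJ)/def2-SVP in the gas phase. Beside it stands a 30.9 kcal/mol barrier in electronic energy above the minimum at the reactant end of the path at ωB97M-V/def2-TZVP//B3LYP-D3(BJ)/def2-SVP in the gas phase. On the height of the pass, the blind forecast of 27.0 kcal/mol for the barrier in electronic energy above the minimum at the reactant end of the path at B3LYP-D3(BJ)/def2-SVP in the gas phase was 1.1 kcal/mol too low, which counts as a hit.

Where does the transition state lie? The transition state lies at 55% of the stretch of the path in which the bonds change. For C1-C2 at that saddle point, 55% into the stretch of the path in which the bonds change, the electronic energy at B3LYP-D3(BJ)/def2-SVP in the gas phase stands at 28.1 kcal/mol above the minimum at the reactant end of the path; C1-C2 is 2.19 Å long (bond order 0.37). The point at 55% of that stretch is not the path's end: its energy stands 18.6 kcal/mol above the minimum at the product end of the path. The calculation gives a reaction energy in electronic energy between the minima at the two ends of the path at B3LYP-D3(BJ)/def2-SVP in the gas phase that comes to 9.5 kcal/mol.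

How far have the bond changes come at the saddle point? The blind forecast that the transition state would be central does not hold: judged by how far the bond changes have come, the transition state is late. And the shape of the path? The forecast that the path would run in one stage holds: the path runs in one stage.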